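Let us start with the board as it stands: `CC[C:2]1(CC)[N:6]=[N:4][C:9](C#N)(C#N)[S:8]1>>CC[C:2](CC)=[S+:8][C-:9](C#N)C#N.[N:6]#[N:4]`. The reactant is a five-membered ring. C2 carries two ethyl groups and C9 carries two cyano groups. The sulfur S8 is bonded to both of these carbons, and the ring is closed by the pair N6 and N4, with N6 bonded to C2 and N4 bonded to C9. On the right of the arrow we have two species: `CCC(CC)=[S+][C-](C#N)C#N` and dinitrogen, `N#N`. As drawn, from left to right, this step is a loss of dinitrogen from a 2,5-dihydro-1,3,4-thiadiazole to a reactive thiocarbonyl ylide, which goes on to a thiirane in the Barton-Kellogg olefination.

Now we read the changes off the drawing. C2-N6 and N4-C9 are the two bonds that break. C2 and C9 each lose a nitrogen neighbour and keep S8. The atoms N6 and N4 end up bonded only to each other. C2-S8 is drawn single on the left and double on the right, and N6-N4 is drawn double on the left and triple on the right. On the right, S8 has a positive formal charge and C9 a negative one. What we want from the calculation is a sequence for the two breaking bonds, a place for the transition state and a height for the barrier.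

We need two conventions on the board. The level is B3LYP-D3(BJ)/def2-SVP in the gas phase, the energies are given in electronic energy and a barrier is counted from the minimum at the reactant end of the path, unless something else is named. By bond order is meant the Wiberg bond order in the IAO basis.

The two bonds to keep our eyes on are C2-N6 and N4-C9. 1% into the stretch of the path in which the bonds change, the electronic energy at B3LYP-D3(BJ)/def2-SVP in the gas phase stands at 3.0 kcal/mol above the minimum at the reactant end of the path; C2-N6 is 1.48 Å long (bond order 0.97), N4-C9 is 1.65 Å long (0.80).

Do C2-N6 and N4-C9 change together or one after the other? Along the path N4-C9 changes before C2-N6. N4-C9 is half changed at 34% of the stretch of the path in which the bonds change, and C2-N6 is half changed at 56% of that stretch. The path runs in one stage. We keep S8 in view as well: it is bonded to C2 and to C9 on both sides of the arrow.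

Where on this path does the transition state lie? The transition state comes at 54% of the stretch of the path in which the bonds change. Which of the two breaking bonds is further along there? At the transition state, N4-C9 is further along than C2-N6. And how far have the bond changes come by that point? Judged by how far the bond changes have come at the transition state, 57% on average (under 40% early, over 60% late), the transition state is central; the per cent of the stretch says where it lies on the way, which is another measure.

How high is the barrier? The calculation gives a barrier that comes to 10.0 kcal/mol above the minimum at the reactant end of the path, in electronic energy at B3LYP-D3(BJ)/def2-SVP in the gas phase. Beside it we write a barrier that comes to 15.4 kcal/mol above the minimum at the reactant end of the path, in electronic energy at ωB97M-V/def2-TZVP//B3LYP-D3(BJ)/def2-SVP in the gas phase.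

How long are C2-N6 and N4-C9 at the transition state? 54% into the stretch of the path in which the bonds change, the electronic energy at B3LYP-D3(BJ)/def2-SVP in the gas phase stands at 10.0 kcal/mol above the minimum at the reactant end of the path; C2-N6 is 1.78 Å long (bond order 0.56), N4-C9 is 2.35 Å long (0.27). At 54% of that stretch the path is not yet at its end: the energy there lies 25.6 kcal/mol above the minimum at the product end of the path. The step comes with a reaction energy that comes to -15.6 kcal/mol between the minima at the two ends of the path, in electronic energy at B3LYP-D3(BJ)/def2-SVP in the gas phase.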